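`CC(C)/[CH:3]=[CH:4]/[O:7][CH2:9]/[CH:1]=[CH:8]\C`

An isopropyl group sits on C3 and a methyl group on C8 in the reaction `CC(C)/[CH:3]=[CH:4]/[O:7][CH2:9]/[CH:1]=[CH:8]\C>>CC(C)[C@@H:3]([C@H:8](C)[CH:1]=[CH2:9])[CH:4]=[O:7]`. Each of these two carbons also carries one hydrogen.

How are C3 and C8 linked in the reactant? They stand at the two ends of one open chain of six atoms: C3, C4, O7, C9, C1, C8. A double bond joins C3 to C4, and another joins C1 to C8. Oxygen O7 stands on C4 and on the methylene carbon C9, so the reactant is an allyl vinyl ether. The isopropyl group and O7 are drawn trans across the double bond between C3 and C4. The methyl group and C9 are drawn cis across the double bond between C1 and C8.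

Which bonds change on the way to the product? C3-C8 forms, and it joins the two ends of the chain. O7-C9 breaks. C4-O7 rises to a double bond, and C4 is then the carbon of an aldehyde group. C9-C1 rises to a double bond, and C9 is then a methylene end. C3-C4 drops to a single bond. C1-C8 drops to a single bond.

What does the product hold at the new bond? C3 bears the isopropyl group, the aldehyde group and C8. C8 bears the methyl group and the vinyl group made of C1 and C9. Both C3 and C8 are stereocentres as drawn, and each keeps one hydrogen. The product is an isomer of the reactant.

What shape does the step pass through? At the transition state the reacting atoms form a ring of six atoms, and the shape of that ring is a boat.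

How high is this saddle point?

Each number in a solvent rests on single points at the gas-phase geometries, in electronic energy at B3LYP-D3(BJ)/def2-SVP, and is set against the gas phase; the barrier is counted from the minimum at the reactant end of the path; up to 0.5 kcal/mol counts as about the same.

For this step the calculation gives a barrier of 31.3 kcal/mol in the gas phase.

For acetonitrile, the conductor-like model lowers the barrier by 1.8 kcal/mol; SMD lowers it by 0.8 kcal/mol.

For toluene, the conductor-like model lowers the barrier by 0.9 kcal/mol; SMD lowers it by 0.2 kcal/mol: the second counts as about the same as in the gas phase.

In the conductor-like model the barrier comes out 0.9 kcal/mol lower in acetonitrile than in toluene.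

Charges are IAO charges.

The labelled atoms are C3, C4, O7, C9, C1 and C8 as drawn: at them C3-C8 forms, O7-C9 breaks, C4-O7 rises to a double bond, C9-C1 rises to a double bond, C3-C4 drops to a single bond and C1-C8 drops to a single bond.

Signs aside, the labelled atoms bear 0.18 e more charge at the transition state than at the reactant end of the path.

Of every 100 steps computed alike whose labelled atoms bear over 0.10 e more charge, signs aside, at the transition state, acetonitrile in the conductor-like model lowers the barrier in 64, leaves it about the same in 20 and raises it in 16: this step is one of the 64 with the lower barrier; in SMD acetonitrile lowers this step's barrier.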